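Barrier notes for this step, so I stop mixing up the numbers. In `FC(F)(F)[C:9]#[N+:8][S-:6]`, C9 carries the trifluoromethyl group and is triple-bonded to N8, and N8 is bonded to S6, which bears the formal negative charge. In `C[C:5](c1cccnc1)=[CH2:1]`, C5 carries a methyl group and a pyridine ring, and it is double-bonded to C1, a bare methylene end. Drawn in full: `FC(F)(F)[C:9]#[N+:8][S-:6].C[C:5](c1cccnc1)=[CH2:1]>>C[C@@:5]1(c2cccnc2)[S:6][N:8]=[C:9](C(F)(F)F)[CH2:1]1`. As drawn, from left to right, this step is a 1,3-dipolar cycloaddition of a nitrile sulfide to an alkene. C9-C1 forms and S6-C5 forms, C1-C5 drops to a single bond, and C9-N8 drops to a double bond. The product holds a five-membered ring.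

What should the structures alone suggest? The forecaster reasoned that the trifluoromethyl group would pull electron density out of the dipole and make it the electrophilic partner. The methyl group and the ring on C5 should enrich the alkene, and the frontier orbitals of the two partners should then match reasonably well. The forecaster thought nitrile sulfides intrinsically reactive, and it reasoned that this pairing would keep the barrier down. The forecaster pictured two pi bonds traded for two sigma bonds. One of those pi bonds would sit in a high-energy, weakly bound dipole, and the new ring would keep a stabilizing carbon-nitrogen double bond. The reaction energy should therefore be strongly negative.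

The level is ωB97M-V/def2-TZVP//B3LYP-D3(BJ)/def2-SVP in the gas phase and the energies are given in electronic energy, unless something else is named; a barrier is counted from the separated molecules. The first rung is bare electronic energy, where the calculation gives a barrier of 4.4 kcal/mol in electronic energy above the separated molecules at ωB97M-V/def2-TZVP//B3LYP-D3(BJ)/def2-SVP in the gas phase. As for the climb, the blind forecast of 12.0 kcal/mol for the barrier in electronic energy above the separated molecules at ωB97M-V/def2-TZVP//B3LYP-D3(BJ)/def2-SVP in the gas phase was 7.6 kcal/mol too high.

Now up the ladder, one kind of energy at a time. Zero-point energy is the vibrational energy that each structure keeps even in its lowest state. With that term included, the saddle point stands at a barrier of 5.2 kcal/mol in electronic energy with zero-point energy above the separated molecules at ωB97M-V/def2-TZVP//B3LYP-D3(BJ)/def2-SVP in the gas phase. Enthalpy comes next, with a barrier of 5.0 kcal/mol in enthalpy above the separated molecules at ωB97M-V/def2-TZVP//B3LYP-D3(BJ)/def2-SVP in the gas phase. Free energy is the following rung, and there the step has a barrier of 17.9 kcal/mol in free energy (harmonic, 1 atm) above the separated molecules at ωB97M-V/def2-TZVP//B3LYP-D3(BJ)/def2-SVP in the gas phase. Going from electronic energy to free energy (harmonic, 1 atm) at B3LYP-D3(BJ)/def2-SVP in the gas phase raises the barrier, counted from the separated molecules, by 13.5 kcal/mol. Changing the treatment of the low modes gives a barrier of 18.5 kcal/mol in free energy (low modes after Grimme, 1 atm) above the separated molecules at ωB97M-V/def2-TZVP//B3LYP-D3(BJ)/def2-SVP in the gas phase. Changing the standard state on the harmonic treatment brings a barrier of 16.0 kcal/mol in free energy (harmonic, 1 M) above the separated molecules at ωB97M-V/def2-TZVP//B3LYP-D3(BJ)/def2-SVP in the gas phase. The same switch with the Grimme treatment leaves a barrier of 16.6 kcal/mol in free energy (low modes after Grimme, 1 M) above the separated molecules at ωB97M-V/def2-TZVP//B3LYP-D3(BJ)/def2-SVP in the gas phase.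

Last, where the step leads. The path shows a reaction energy of -42.8 kcal/mol in electronic energy between the minima at the two ends of the path at B3LYP-D3(BJ)/def2-SVP in the gas phase. The same path has a reaction energy of -53.7 kcal/mol in electronic energy between the minima at the two ends of the path at ωB97M-V/def2-TZVP//B3LYP-D3(BJ)/def2-SVP in the gas phase. The two sides show a reaction energy of -59.5 kcal/mol in electronic energy between the separate, relaxed molecules of the two sides at ωB97M-V/def2-TZVP//B3LYP-D3(BJ)/def2-SVP in the gas phase. The blind forecast of -44.0 kcal/mol for the reaction energy in electronic energy between the separate, relaxed molecules of the two sides at ωB97M-V/def2-TZVP//B3LYP-D3(BJ)/def2-SVP in the gas phase was 15.5 kcal/mol too high.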